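`CC(C)(C)C[C:8][O:3]C.C[SiH3:2]`

Which bonds change in this step, and what stands on each side of the arrow?

Take the groups on the reacting atoms first: a methoxy group, through O3, and a neopentyl group sit on C8, and a methyl group sits on Si2, in `CC(C)(C)C[C:8][O:3]C.C[SiH3:2]>>CC(C)(C)C[C@@H:8]([O:3]C)[SiH2:2]C`. The step drawn here, read from left to right, is an insertion of a singlet carbene into the Si-H bond of a hydrosilane.

On the left stand two separate molecules. One is the carbene `C[O:3][C:8]CC(C)(C)C`, with C8 as its carbene carbon and no hydrogen on that atom. The other is methylsilane, `C[SiH3:2]`, with three hydrogens on Si2, one of them named H2. On the right stands one molecule, `C[O:3][C@H:8](CC(C)(C)C)[SiH2:2]C`, a silane that carries the former carbene carbon as a substituent on silicon. Two bonds are new on that side: C8-Si2 joins the two former molecules, and C8-H2 places the named hydrogen on the carbon. One bond is gone: Si2-H2. Both new bonds end at C8, and the atoms they reach are the two ends of the broken bond. C8 has two neighbours in the carbene and four in the product. Those four are different from one another, and the product is drawn with one defined configuration at C8. Si2 has four neighbours on both sides, with C8 in the place that H2 holds on the left.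

Throughout this class two molecules become one; a single level serves throughout, B3LYP-D3(BJ)/def2-SVP in the gas phase, for geometries and harmonic frequencies too; each reaction energy is the difference between the separate, relaxed molecules of the two sides: what the product side has, less what the reactant side has. This step's reaction energy is -71.8 kcal/mol in electronic energy and -66.4 kcal/mol with zero-point energy: a correction of +5.4 kcal/mol. The correction is a change in zero-point energy, the energy that every vibration keeps even at absolute zero: two molecules end as one, so free motion has turned into further vibrations, and the product side holds more zero-point energy. Leaving the class aside and counting all 22,029 computed steps in which two molecules become one, none larger than 28 non-hydrogen atoms, around a median of +4.5 kcal/mol, four in five of the corrections lie from +3.4 kcal/mol to +5.6 kcal/mol; where no class is known, add 4.5 kcal/mol to the electronic reaction energy and keep a margin of 1.1 kcal/mol. That margin comes from the classes counted, most of them cycloadditions, and holds less often outside them. The 39 steps counted for this class have their median correction at +5.0 kcal/mol, and four in five of the corrections lie between +4.4 kcal/mol and +5.6 kcal/mol; the step told here stands inside that range. Knowing the class sharpens the estimate: add 5.0 kcal/mol to the electronic reaction energy of a further step to reach the one with zero-point energy, margin 0.6 kcal/mol (how far that range reaches from its median); neither margin says how accurate a reaction energy is at this level: each measures the spread of the correction. The coarser rule, worked on this step, gives -67.3 kcal/mol where the calculation has -66.4 kcal/mol: 0.9 kcal/mol apart, inside the coarser rule's margin of 1.1 kcal/mol. The class's rule, worked likewise: -71.8 kcal/mol plus 5.0 kcal/mol gives -66.8 kcal/mol, 0.4 kcal/mol from the computed -66.4 kcal/mol, inside the class's margin of 0.6 kcal/mol; here the class's rule comes nearer.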